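Look at the starting material, `O=[C:5]1[CH:7]=[CH:2][C@@H:4]1O`, and read off what sits where. You see a ring of four carbons. C5 is a carbonyl carbon, with its oxygen outside the ring. C4 carries a hydroxyl group and one hydrogen, and it is the only stereocentre. C7 and C2 are joined by the ring's double bond, each with one hydrogen; C7 is bonded to C5, and C2 is bonded to C4.

Now the product, `O=[C:5]=[CH:7]/[CH:2]=[CH:4]/O`. What has happened? The ring is gone and an open chain remains. C4-C5 breaks. C5-C7 rises to a double bond, so C5 now holds two double bonds in a row, one to oxygen and one to C7. C2-C7 drops to a single bond. C4-C2 rises to a double bond, and the hydroxyl group ends up on that new double bond at the chain's end. One bond breaks and none forms; the other three only trade their order. At the saddle point the reacting atoms C4, C5, C7 and C2 form a ring of four atoms.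

How high is the climb to that saddle point? And how does the answer depend on the level you ask? A word on conventions before any energy: barriers are counted from the minimum at the reactant end of the path; unless something else is named they are given in electronic energy, in the gas phase, at B3LYP-D3(BJ)/def2-SVP. The saddle point and both minima were optimised at that level, and every other level is a single point on those structures.

Start with the geometry's own level, where the ring opening has a barrier of 20.1 kcal/mol in electronic energy above the minimum at the reactant end of the path at B3LYP-D3(BJ)/def2-SVP in the gas phase. The step ends with a reaction energy of -8.3 kcal/mol in electronic energy between the minima at the two ends of the path at B3LYP-D3(BJ)/def2-SVP in the gas phase.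

What remains when you take out the dispersion term? You then find a barrier of 20.2 kcal/mol in electronic energy above the minimum at the reactant end of the path at B3LYP/def2-SVP//B3LYP-D3(BJ)/def2-SVP in the gas phase. Set side by side, at B3LYP-D3(BJ)/def2-SVP, in electronic energy, the D3(BJ) dispersion term moves the barrier, counted from the minimum at the reactant end of the path, by 0.1 kcal/mol, which counts as about the same. For the two ends of the path you get a reaction energy of -8.6 kcal/mol in electronic energy between the minima at the two ends of the path at B3LYP/def2-SVP//B3LYP-D3(BJ)/def2-SVP in the gas phase.

Now the last level on our list. Here the opening shows a barrier of 24.4 kcal/mol in electronic energy above the minimum at the reactant end of the path at ωB97M-V/def2-TZVP//B3LYP-D3(BJ)/def2-SVP in the gas phase, and the chain lies at a reaction energy of -4.6 kcal/mol in electronic energy between the minima at the two ends of the path at ωB97M-V/def2-TZVP//B3LYP-D3(BJ)/def2-SVP in the gas phase. Which way is the shift, and how far? In the calculation, going from B3LYP-D3(BJ)/def2-SVP to ωB97M-V/def2-TZVP//B3LYP-D3(BJ)/def2-SVP, in electronic energy in the gas phase, raises the barrier, counted from the minimum at the reactant end of the path, by 4.2 kcal/mol.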